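Question: for the step `[H]/N=C(/C)[C:1]([OH:9])([CH:3]=[O:8])[CH3:7]>>[H]/N=C(/C)[C:1](=[O:9])[CH:3]([OH:8])[CH3:7]`, how high is the barrier, how long are the two carbon-carbon contacts of the migrating methyl group at the saddle point, and where on the path does the saddle point lie?

The forecaster thought at once of a methyl shift joined to a proton shift in a single event. The drawn structures support the bookkeeping. In `[H]/N=C(/C)[C:1]([CH3:7])([OH:9])[CH:3]=[O:8]` the carbon C1 carries the hydroxyl group, the methyl carbon C7 and the aldehyde carbon C3. In `[H]/N=C(/C)[C:1](=[O:9])[CH:3]([CH3:7])[OH:8]` the methyl carbon is attached to C3, and the former H9 is attached to O8. The bond C7-C1 breaks and C3-C7 forms. Likewise O9-H9 breaks and O8-H9 forms. C1-O9 rises to a double bond, and C3-O8 drops to a single bond.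

The forecaster pictured C7 bridging C1 and C3 while the proton travelled between the two oxygen atoms. It reasoned that an uncatalysed alkyl shift would leave the migrating carbon short of electrons. It also reasoned that a carbon-carbon bond and an oxygen-hydrogen bond would both be partly broken at the same moment, so the barrier was expected to be high. The forecaster judged the step to be only mildly exothermic, so bond making and bond breaking should be roughly balanced at the saddle point. The bridge was expected to be nearly symmetric, with the forming contact guessed a little longer than the breaking one. The forecaster concluded that the transition state would be central.

Now the geometry of the optimised saddle point, where the reacting atoms form a ring of six. On the forming side, the structure has a C3-C7 distance of 1.91 Å at the transition state, against a C3-C7 distance of 1.54 Å at the product end of the path. The blind forecast of 2.05 Å for C3-C7 at the transition state is 0.14 Å longer than the calculated value and counts as a hit. On the breaking side, the methyl carbon stands at a C7-C1 distance of 2.13 Å, against a C7-C1 distance of 1.53 Å at the reactant end of the path. For this contact, the blind forecast of 1.95 Å for C7-C1 at the transition state is 0.18 Å shorter than the calculated value. The guess that the forming contact would be longer than the breaking one does not hold. The proton is found at an O9-H9 distance of 1.06 Å and an O8-H9 distance of 1.55 Å.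

The next question is how high the saddle point lies. A convention comes in here: the level is ωB97M-V/def2-TZVP//B3LYP-D3(BJ)/def2-SVP in the gas phase and the energies are given in electronic energy, unless something else is named; a barrier is counted from the minimum at the reactant end of the path. The calculation gives a 48.3 kcal/mol barrier in electronic energy above the minimum at the reactant end of the path at ωB97M-V/def2-TZVP//B3LYP-D3(BJ)/def2-SVP in the gas phase. As to the height, the blind forecast of 36.0 kcal/mol for the barrier in electronic energy above the minimum at the reactant end of the path at ωB97M-V/def2-TZVP//B3LYP-D3(BJ)/def2-SVP in the gas phase lies 12.3 kcal/mol under the calculated value. The two ends of the path are separated by a reaction energy in electronic energy between the minima at the two ends of the path at ωB97M-V/def2-TZVP//B3LYP-D3(BJ)/def2-SVP in the gas phase that comes to -1.9 kcal/mol.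

What remains is how far each bond has come at the saddle point. For what follows, charges are IAO charges and bond orders are Wiberg bond orders in the IAO basis, at B3LYP-D3(BJ)/def2-SVP. For the methyl carbon, C7-C1 has made 66% of its change in bond order at the transition state, and C3-C7 has made 48% of its change in bond order. For the proton, O9-H9 has made 25% of its change in bond order, and O8-H9 has made 23% of its change in bond order. On average the four forming and breaking bonds stand at 41% of their change in bond order. The analysis also yields a synchronicity of 0.73 at the transition state. On the position of the saddle point, the blind forecast that the transition state would be central holds: the transition state is central.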